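`C/[CH:5]=[CH:7]\C.[H]/N=[N:8]\[NH:2]C`

Take nothing on trust, and begin with what is drawn. C5 and C7 are joined by a double bond, and each carries one methyl group and one hydrogen. N2 carries a methyl group and a hydrogen. It is bonded to N8, and N8 has a double bond to a terminal nitrogen that bears a hydrogen. The reaction as drawn is `C/[CH:5]=[CH:7]\C.[H]/N=[N:8]\[NH:2]C>>[H]/N=[N:8]\[CH:7](C)[CH:5](C)[NH:2]C`. N2-C5 and N8-C7 form, N2-N8 breaks, and C7-C5 drops to a single bond. At the transition state the reacting atoms N2, N8, C7 and C5 form a ring of four atoms.

What should such a step look like from the structures alone? The forecaster reasoned that N2 would act as an electrophilic aminating nitrogen, with the diazenyl group leaving. The pi bond between C5 and C7 should attack N2 while N2-N8 stretches, so N2-C5 should form ahead of N8-C7. The forecaster judged that an unactivated alkene and a neutral reagent should put the transition state about midway. The forecaster reasoned that the diazenyl fragment would then have to swing over to C7, so the path would run in two stages. The forecaster guessed a figure for the barrier from this kind of four-centre addition on a simple olefin.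

Every one of these claims needs a yardstick. What follows is electronic energy at B3LYP-D3(BJ)/def2-SVP in the gas phase wherever nothing else is named, with each barrier counted from the complex of the two partners. Charges are IAO charges and bond orders are Wiberg bond orders in the IAO basis.

Where do N2-C5, N8-C7 and N2-N8 stand near the start of the stretch? 2% into the stretch of the path in which the bonds change, the electronic energy at B3LYP-D3(BJ)/def2-SVP in the gas phase stands at 22.6 kcal/mol above the complex of the two partners; N2-C5 is 2.53 Å long (bond order 0.02), N8-C7 is 2.63 Å long (0.02), N2-N8 is 1.43 Å long (1.06).

What does the top of the path cost? That saddle carries a barrier in electronic energy above the complex of the two partners at B3LYP-D3(BJ)/def2-SVP in the gas phase that comes to 64.0 kcal/mol. Beside it stands a barrier in electronic energy above the complex of the two partners at ωB97M-V/def2-TZVP//B3LYP-D3(BJ)/def2-SVP in the gas phase that comes to 72.8 kcal/mol. The blind forecast of 46.0 kcal/mol for the barrier in electronic energy above the complex of the two partners at B3LYP-D3(BJ)/def2-SVP in the gas phase was 18.0 kcal/mol too low.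

Where exactly does that saddle lie? The transition state comes at 49% of the stretch of the path in which the bonds change. On position, the blind forecast that the transition state would be central holds: judged by how far the bond changes have come, the transition state is central.

When does each bond reach the middle of its change? N2-C5 reaches half of its change at 50% of the stretch of the path in which the bonds change; N8-C7 reaches half of its change at 55% of that stretch; N2-N8 reaches half of its change at 50% of that stretch.

And the sequence of N2-C5 and N8-C7? The blind forecast that N2-C5 would change before N8-C7 along the path stays open: the calculation does not settle it.

How many stages does the path have? The forecast that the path would run in two stages does not hold: the path runs in one stage.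

Past the saddle, what remains of N2-N8, and how do N2-C5 and N8-C7 stand? 97% into the stretch of the path in which the bonds change, the electronic energy at B3LYP-D3(BJ)/def2-SVP in the gas phase stands at 2.5 kcal/mol above the complex of the two partners; N2-C5 is 1.45 Å long (bond order 0.99), N8-C7 is 1.60 Å long (0.92), N2-N8 is 2.22 Å long (0.11). The point at 97% of that stretch is not the path's end: its energy stands 20.4 kcal/mol above the minimum at the product end of the path. The calculation gives a reaction energy in electronic energy between the minima at the two ends of the path at B3LYP-D3(BJ)/def2-SVP in the gas phase that comes to -17.9 kcal/mol.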